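In `CC(=O)/[CH:6]=[N+:9](/C)[O-:4]`, C6 carries a hydrogen and an acetyl group, and its double bond runs to N9. N9 also bears a methyl group and O4, with a formal plus charge on N9 and a formal minus charge on O4. In `C[C:1]#[C:5]C1OCCO1`, the triple bond C1-C5 has a methyl group on C1. On C5 it has a dioxolane ring, attached through the ring carbon that stands between the two ring oxygens. The reaction as drawn is `CC(=O)/[CH:6]=[N+:9](/C)[O-:4].C[C:1]#[C:5]C1OCCO1>>CC(=O)[C@@H:6]1[N:9](C)[O:4][C:5](C2OCCO2)=[C:1]1C`. As drawn, from left to right, this step is a 1,3-dipolar cycloaddition of a nitrone to an alkyne.

Two bonds form, C6-C1 and O4-C5. The product holds a five-membered ring with its nitrogen and one oxygen as neighbours, and the formal charges are gone from the drawing. C6-N9 drops to a single bond. C1-C5, a triple bond in the alkyne, is a double bond in the product, with the methyl group still on C1 and the dioxolane ring still on C5. C6 now bears four different groups: the hydrogen, the acetyl group, N9 and C1.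

Here the level is B3LYP-D3(BJ)/def2-SVP in the gas phase, energies are told in electronic energy and a barrier is measured from the complex of the two partners, save where something else is named. The charges are IAO charges and the bond orders are of Wiberg's kind, in the IAO basis.

Where on the path does the transition state lie? The transition state is reached at 44% of the stretch of the path in which the bonds change. The atoms to watch there are C6, C1, O4 and C5: 44% into the stretch of the path in which the bonds change, the electronic energy at B3LYP-D3(BJ)/def2-SVP in the gas phase stands at 17.0 kcal/mol above the complex of the two partners; C6-C1 is 2.22 Å long (bond order 0.32), O4-C5 is 2.04 Å long (0.34). Which of the two new bonds has come further at this point? At the transition state, O4-C5 and C6-C1 are about equally far along. Is this transition state early or late? Early or late is judged here by the bond orders: on average the two forming bonds have come 33% of their way at the transition state (early under 40%, late over 60%), which makes it early; the place on the way, in per cent of the stretch, is a second measure. In this structure the carbonyl group on C6 is s-trans: its oxygen lies on the side of its bond to C6 away from the double bond C6-N9.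

How high is the climb? The calculation gives a barrier of 17.0 kcal/mol in electronic energy above the complex of the two partners at B3LYP-D3(BJ)/def2-SVP in the gas phase. Beside it stands a barrier of 18.5 kcal/mol in electronic energy above the complex of the two partners at ωB97M-V/def2-TZVP//B3LYP-D3(BJ)/def2-SVP in the gas phase.

Do C6-C1 and O4-C5 change together or one after the other? Along the path C6-C1 and O4-C5 change together. The path has a single stage.

Then C6-C1 and O4-C5 come up once more: 97% into the stretch of the path in which the bonds change, the electronic energy at B3LYP-D3(BJ)/def2-SVP in the gas phase stands at 21.3 kcal/mol below the complex of the two partners; C6-C1 is 1.60 Å long (bond order 0.91), O4-C5 is 1.47 Å long (0.95). The point at 97% of that stretch is not the path's end: its energy stands 15.8 kcal/mol above the minimum at the product end of the path. The step as a whole has a reaction energy of -37.1 kcal/mol in electronic energy between the minima at the two ends of the path at B3LYP-D3(BJ)/def2-SVP in the gas phase.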